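Reading the drawing for the groups at the reacting atoms: `COC(=O)[C:8]1=[CH:6][C@@H:7]2C[C@H](NC(C)=O)[C@H:4]1[O:2][C:5]2=O>>COC(=O)[C:8]1=[CH:4][C@@H](NC(C)=O)C[CH:7]=[CH:6]1.O=[C:5]=[O:2]` has a methyl ester on C8, an acetamido group on the ring carbon next to C4, and the lactone oxygen O2 on C4.

As drawn, from left to right, this step is a retro-Diels-Alder loss of carbon dioxide from the bicyclic adduct of a 2-pyrone and an alkene.

Left side, one molecule: a bicyclic lactone. Its carbocycle is six-membered and holds C4, C6, C7 and C8, and a two-atom bridge of O2 and the carbonyl carbon C5 spans C4 and C7. The one ring double bond of the carbocycle is C6-C8. A methylene group stands next to C7, and the carbon with the acetamido group stands next to C4.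

Right side, two molecules: a cyclohexadiene that still carries the ester and the acetamido group, and carbon dioxide, which is C5, O2 and the old carbonyl oxygen.

Two bonds break: C7-C5 and C4-O2. The bridge leaves as one piece with both of its ends cut, and no new bond joins two atoms that were apart on the left. The rest is a change of bond type between atoms already joined. C7-C6 rises to a double bond, C8-C4 rises to a double bond, and C6-C8 drops to a single bond. The diene of the product runs over C7, C6, C8 and C4, so the ester stands on an inner diene carbon. O2-C5 rises to a double bond, beside the carbonyl bond that C5 already has. C4 and C7 carry drawn stereo marks on the left and none on the right.

For both reaction energies the reactant side's energy is taken off the product side's: a difference between the separate, relaxed molecules of the two sides; in this class one molecule becomes two; energies, geometries and harmonic frequencies alike come from B3LYP-D3(BJ)/def2-SVP, gas phase; 298.15 K, every species an ideal gas at 1 atm.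

The electronic reaction energy of this step, -2.3 kcal/mol, becomes -18.2 kcal/mol in free energy: the correction amounts to -15.9 kcal/mol.

By itself the entropy term is -13.6 kcal/mol: each of the two products has translation and rotation of its own, where the one reactant had a single share; the rest of the correction, -2.3 kcal/mol, is zero-point energy and thermal enthalpy.

Taking every class together, over 8,144 computed steps in which one molecule becomes two, none larger than 24 non-hydrogen atoms, the corrections centre on a median of -15.1 kcal/mol, with four in five between -17.1 kcal/mol and -13.3 kcal/mol; where no class is known, take 15.1 kcal/mol off the electronic reaction energy and keep a margin of 2.0 kcal/mol. That margin comes from the steps counted, most of which lose a small molecule, and does not hold for every class: many steps that split a molecule take off about 18 kcal/mol.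

Narrowed to this class (384 counted steps) the median correction is -15.2 kcal/mol and four in five fall between -15.6 kcal/mol and -14.8 kcal/mol; this step's own correction lies under that range.

The reaction energy in free energy of a further step of this class is estimated by its electronic reaction energy less 15.2 kcal/mol, the margin being 0.4 kcal/mol, that range's farthest reach from its median; both margins are on the correction between the two kinds of energy, neither on the level's own error.

This step by the coarser rule: -17.4 kcal/mol, against -18.2 kcal/mol from the calculation, a gap of 0.8 kcal/mol, inside that rule's margin of 2.0 kcal/mol.

The class's rule, worked likewise: -2.3 kcal/mol less 15.2 kcal/mol gives -17.5 kcal/mol, 0.7 kcal/mol from the computed -18.2 kcal/mol, outside the class's margin of 0.4 kcal/mol; of the two the class's rule lands nearer.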